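Read as drawn, the ethyl member is `CC[N:2]=[N+:1]=[N-:8].N#C[C:4]#[C:7]C#N>>CC[n:2]1[n:1][n:8][c:7](C#N)[c:4]1C#N`. The azide `CC[N:2]=[N+:1]=[N-:8]` carries its ethyl group on N2, the terminal nitrogen N8 bears no substituent, and the alkyne `N#C[C:4]#[C:7]C#N` has one cyano group on each of C4 and C7. Two bonds form, N2-C4 and N8-C7, and they close a ring. The product `CC[n:2]1[n:1][n:8][c:7](C#N)[c:4]1C#N` is a five-membered ring of three nitrogens and two carbons, with the cyano groups on the two ring carbons. The second member differs in one group: its azide is `CC(C)(C)[N:2]=[N+:1]=[N-:8]`, with a tert-butyl group in place of the ethyl group, and its product is `CC(C)(C)[n:2]1[n:1][n:8][c:7](C#N)[c:4]1C#N`. The varied group thus sits directly on N2, one of the atoms that takes up a new bond, while N8 and C7 lie at the other end of the forming ring.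

From these structures the forecaster judged that the two azides would differ only slightly in their electronics. It thought that the extra methyl groups would give the tert-butyl azide a small electronic gain. The forecaster expected the opposing effect to weigh more. The three methyl groups would press on the cyano group at C4 and would compress the bond angles at N2. The forecaster concluded that the ethyl member would have the lower barrier, and it thought the gap could be stated as a figure.

Unless something else is named, an energy here is an electronic energy at ωB97M-V/def2-TZVP on geometries from B3LYP-D3(BJ)/def2-SVP in the gas phase and a barrier is counted from the separated molecules. On the order of the pair, the blind forecast that the ethyl member would have the lower barrier holds: the barrier in electronic energy above the separated molecules at ωB97M-V/def2-TZVP//B3LYP-D3(BJ)/def2-SVP in the gas phase for the ethyl member, 13.2 kcal/mol, is lower than that for the tert-butyl member, 14.7 kcal/mol. The blind forecast of 1.5 kcal/mol for the gap by which the ethyl member would lie below the other, both barriers taken in electronic energy above the separated molecules at ωB97M-V/def2-TZVP//B3LYP-D3(BJ)/def2-SVP in the gas phase, came out exactly right, which counts as a hit. Expressed from the tert-butyl side, the barrier in electronic energy above the separated molecules at ωB97M-V/def2-TZVP//B3LYP-D3(BJ)/def2-SVP in the gas phase of the tert-butyl member lies 1.5 kcal/mol above that of the ethyl member. Beside that stands a second set of energies for the same pair: the barrier in electronic energy above the separated molecules at B3LYP-D3(BJ)/def2-SVP in the gas phase for the tert-butyl member, 11.1 kcal/mol, is higher than that for the ethyl member, 9.6 kcal/mol.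

The transition states come next, and the varied group stands on N2. The bond to ask about at once is N2-C4. In the optimised structures, N2-C4 at the transition state of the ethyl member, 2.07 Å, is shorter than that bond at the transition state of the tert-butyl member, 2.12 Å. At the other end of the azide the question passes to N8 and C7, where N8-C7 at the transition state of the ethyl member, 2.26 Å, is longer than that bond at the transition state of the tert-butyl member, 2.17 Å. Each structure can also be read on its own. Within the ethyl member, N2-C4 at the transition state of the ethyl member, 2.07 Å, is shorter than N8-C7, 2.26 Å. Within the tert-butyl member, N8-C7 at the transition state of the tert-butyl member, 2.17 Å, is longer than N2-C4, 2.12 Å. A second measure is the bond order: by bond order is meant the Wiberg bond order in the IAO basis, at B3LYP-D3(BJ)/def2-SVP. At the transition state of the tert-butyl member, N2-C4 and N8-C7 are about equally far along. Set side by side, the two members are about the same in the share of its change in bond order that N2-C4 has made and the share of its change in bond order that N8-C7 has made, all at the transition state. As for the position along the path, the transition state is early in both members. At the close of the step, with the two ring products formed, the reaction energy in electronic energy between the separate, relaxed molecules of the two sides at ωB97M-V/def2-TZVP//B3LYP-D3(BJ)/def2-SVP in the gas phase for the ethyl member, -77.2 kcal/mol, is lower than that for the tert-butyl member, -75.5 kcal/mol.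

How does the N8-C7 distance go along with the barrier here?

In this pair the lower barrier in electronic energy above the separated molecules at ωB97M-V/def2-TZVP//B3LYP-D3(BJ)/def2-SVP in the gas phase goes with the longer N8-C7 distance at the transition state.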